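Read the two partners as drawn. In `C/[N+:8]([CH2-:2])=[CH:5]/C#N` the positively charged nitrogen N8 carries a methyl group and stands between two carbons: C2, a methylene end with the formal negative charge, and C5, which bears one hydrogen and a cyano group. In `C[CH:6]=[CH2:9]` the double bond runs between C6, which bears a methyl group, and C9, an unsubstituted methylene end.

What has to happen to reach `C[N:8]1[CH2:2][C@@H:6](C)[CH2:9][C@@H:5]1C#N`? C5-C9 forms and C2-C6 forms. The cyano-bearing carbon is thus joined to the unsubstituted end of the alkene, and the methylene end of the first partner to the methyl-bearing carbon. C9-C6 drops to a single bond, and so does C5-N8. The product is a five-membered ring made of N8, C2, C6, C9 and C5, with neutral nitrogen and with stereocentres at C5 and C6. The whole change reads `C/[N+:8]([CH2-:2])=[CH:5]/C#N.C[CH:6]=[CH2:9]>>C[N:8]1[CH2:2][C@@H:6](C)[CH2:9][C@@H:5]1C#N`.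

Which shape has the transition state? The calculation finds it in the endo shape. The saddle point and the minima on both sides were optimised at B3LYP-D3(BJ)/def2-SVP, and every other level named below is a single point on those geometries.

How high is the barrier, and how does its value depend on the level at which it is evaluated? A convention is needed for that: the level is B3LYP-D3(BJ)/def2-SVP in the gas phase and the energies are given in electronic energy, unless something else is named; a barrier is counted from the separated molecules.

What does leaving out the dispersion correction, with the basis set kept, do to the number? On this point, set against B3LYP-D3(BJ)/def2-SVP, B3LYP/def2-SVP//B3LYP-D3(BJ)/def2-SVP raises the barrier, counted from the separated molecules, by 8.4 kcal/mol, both in electronic energy in the gas phase.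

What does the other basis set do when the correction is kept? Here, set against B3LYP-D3(BJ)/def2-SVP, B3LYP-D3(BJ)/def2-TZVP//B3LYP-D3(BJ)/def2-SVP raises the barrier, counted from the separated molecules, by 3.1 kcal/mol, both in electronic energy in the gas phase.

Two further levels share that second basis set. What do they do to the number? For one of them, set against B3LYP-D3(BJ)/def2-SVP, M06-2X/def2-TZVP//B3LYP-D3(BJ)/def2-SVP raises the barrier, counted from the separated molecules, by 3.2 kcal/mol, both in electronic energy in the gas phase. For the other, set against B3LYP-D3(BJ)/def2-SVP, PBE0-D3(BJ)/def2-TZVP//B3LYP-D3(BJ)/def2-SVP moves the barrier, counted from the separated molecules, by 1.0 kcal/mol, which counts as about the same, both in electronic energy in the gas phase.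

Now the barriers themselves, in the same order of levels. Where does each one stand? In the calculation, on the geometries optimised at B3LYP-D3(BJ)/def2-SVP, the saddle point's and those of the minima on both sides, the barrier in electronic energy above the separated molecules in the gas phase comes to 1.6 kcal/mol at B3LYP-D3(BJ)/def2-SVP, 10.0 kcal/mol at B3LYP/def2-SVP, 4.7 kcal/mol at B3LYP-D3(BJ)/def2-TZVP, 4.8 kcal/mol at M06-2X/def2-TZVP and 2.6 kcal/mol at PBE0-D3(BJ)/def2-TZVP.

How much energy is set free once the ring has closed? The geometry's own level yields a reaction energy of -56.6 kcal/mol in electronic energy between the separate, relaxed molecules of the two sides at B3LYP-D3(BJ)/def2-SVP in the gas phase. With the correction left out, the ring closure has a reaction energy of -50.4 kcal/mol in electronic energy between the separate, relaxed molecules of the two sides at B3LYP/def2-SVP//B3LYP-D3(BJ)/def2-SVP in the gas phase. Next comes a reaction energy of -50.1 kcal/mol in electronic energy between the separate, relaxed molecules of the two sides at B3LYP-D3(BJ)/def2-TZVP//B3LYP-D3(BJ)/def2-SVP in the gas phase. The fourth value is a reaction energy of -58.6 kcal/mol in electronic energy between the separate, relaxed molecules of the two sides at M06-2X/def2-TZVP//B3LYP-D3(BJ)/def2-SVP in the gas phase. The remaining single point has a reaction energy of -61.6 kcal/mol in electronic energy between the separate, relaxed molecules of the two sides at PBE0-D3(BJ)/def2-TZVP//B3LYP-D3(BJ)/def2-SVP in the gas phase.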